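What does it take for the acetate group in this molecule to come off its ring carbon?

Good question; let us begin with the drawing, `[O:2]([C@:1]12[C@@H](O)[C@@]3(O[C@]2(CC3)[C@]2(CCC[C@]([C@@H]2C[CH2:6]1)(C(=O)O)C)C)C(C)C)[C:5](=[O:3])C>>[O:2]=[C:5](C)[OH:3].[C:1]12[C@H]([C@]3(C(C)C)O[C@]2(CC3)[C@]2(C)[C@H]([C@](C(=O)O)(CCC2)C)C[CH:6]=1)O`. C1 carries the acetate through O2, and it bears no hydrogen. Its neighbours are C6, the carbon with the hydroxyl group, and the carbon with the ring ether oxygen. C6 is a ring methylene carbon, and H6 is one of its two hydrogens. Inside the acetate, C5 is joined to O2 by a single bond and to O3 by a double bond.

This is a loss of acetic acid from an acetate. O3-H6 forms, while O2-C1 and C6-H6 break. C5-O3 becomes single, C5-O2 rises to a double bond, and C1-C6 turns into a double bond.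

Now ask what the structures alone would suggest. The forecaster assumed that no external base or acid would take part in the gas phase. The forecaster reasoned that the tertiary centre C1 should lower the barrier through carbocation character. It argued that the two oxygen-bearing neighbours should offset some of that benefit. It expected flattening C1 to give back some energy, and it thought the hydroxyl group could make a slight stabilising contact with the departing acetate. The forecaster assumed that few internal rotations would freeze, so the free energy barrier should be close to the enthalpic one. The forecaster pictured the carbon-oxygen bond largely broken. It reasoned that cationic character should acidify H6. It expected H6 to be in transit, somewhat closer to C6 than to O3.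

Now the calculation. The reactant has O2-C1 at 1.45 Å in the path's first minimum and C6-H6 measuring 1.09 Å at the reactant end of the path. The optimised saddle point has lengths of 1.56 Å for O3-H6 and 2.32 Å for O2-C1 and 1.17 Å for C6-H6. The acetic acid product has an O3-H6 distance of 0.98 Å in the path's last minimum. On the oxygen side of the proton: the blind guess of 1.36 Å for O3-H6 at the saddle ended up 0.20 Å too short. The forecast of 1.27 Å for C6-H6 came out 0.10 Å too long.

How far has each bond changed in that structure? GFN2-xTB provided the Wiberg bond orders. For the two bonds to H6, the transition state carries O3-H6 with a bond order of 0.18 in the transition structure and C6-H6 with a bond order of 0.64. Between the acetate and the ring stands O2-C1 with a bond order of 0.19. Inside the acetate unit, the same structure has C5-O3 with a bond order of 1.49 and C5-O2 with a bond order of 1.42. In the ring, it has C1-C6 with a bond order of 1.30.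

Now to the cost: the scale is gas-phase free energy (low modes treated after Grimme, 1 atm and 298 K), from the minimum on the reactant side. OrbMol v2 (a neural network potential) produced energies and structures. The potential aims to copy ωB97M-V/def2-TZVPD. A small network taught on like steps at the potential's target DFT level adjusted the electronic energies and left the geometries unchanged. This acetate faces a barrier of 35.7 kcal/mol. The blind guess of 38.0 kcal/mol for the barrier turned out 2.3 kcal/mol too high. The step itself has a -5.3 kcal/mol reaction energy between the minima at either end, the products lying together as one complex. The barrier is that of one initial conformer. The drawing leaves out a hydrogen bond from a hydroxyl hydrogen to O2, present at all three points. The thermal terms stem from the potential without the correction.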